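On one side stands `Fc1cccc([C:9]#[N+:8][O-:6])c1`. A phenyl ring with a fluorine in the meta position sits on C9, which is bonded to N8, and N8 is bonded to O6. N8 carries a formal positive charge and O6 a formal negative one. On the other side stands `C[C:2]#[CH:1]`, where a methyl group sits on C2 and a single hydrogen on C1.

The reaction as drawn is `Fc1cccc([C:9]#[N+:8][O-:6])c1.C[C:2]#[CH:1]>>C[c:2]1[c:9](-c2cccc(F)c2)[n:8][o:6][cH:1]1`. As drawn, from left to right, this step is a 1,3-dipolar cycloaddition of a nitrile oxide to an alkyne. Two bonds form, C9-C2 and O6-C1. The product `C[c:2]1[cH:1][o:6][n:8][c:9]1-c1cccc(F)c1` holds a ring of five atoms: C1, C2, C9, N8 and O6. The aryl ring and the methyl group end up on neighbouring ring atoms.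

What should this orientation cost? The forecaster reasoned that the methyl group on C2 would press on the new bond to C9. The orbital coefficients should also match poorly. The forecaster thought that the transition state would be early and that neither partner would distort much. The fluorine should change things only weakly.

What should the step release? Two strong sigma bonds should replace one carbon-carbon pi bond and one carbon-nitrogen pi bond. The forecaster reasoned that the new five-membered ring and the end of the charge-separated dipole would add to the gain.

How high is the barrier? The setting, unless another is named: electronic energy, ωB97M-V/def2-TZVP//B3LYP-D3(BJ)/def2-SVP, the gas phase, with a barrier measured from the separated molecules. For this saddle point the calculation gives a barrier of 16.8 kcal/mol above the separated molecules, in electronic energy at ωB97M-V/def2-TZVP//B3LYP-D3(BJ)/def2-SVP in the gas phase. Concerning the height of the climb, the blind forecast of 14.5 kcal/mol for the barrier in electronic energy above the separated molecules at ωB97M-V/def2-TZVP//B3LYP-D3(BJ)/def2-SVP in the gas phase turned out 2.3 kcal/mol too low.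

Is there a second starting point? The two partners also form a complex, and that minimum opens a count of its own. Measured from it, the path shows a barrier of 20.9 kcal/mol above the complex of the two partners, in electronic energy at ωB97M-V/def2-TZVP//B3LYP-D3(BJ)/def2-SVP in the gas phase.

How far apart do the two zeros lie? Counted from the complex of the two partners the barrier in electronic energy at B3LYP-D3(BJ)/def2-SVP in the gas phase is 5.3 kcal/mol higher than counted from the separated molecules. Keep basis-set superposition in mind: with a double-zeta basis, partners that sit close use each other's basis functions, so the complex and the saddle point both come out a few kcal/mol too low relative to the separated molecules.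

What happens when the structures stay and the method changes? Keeping the structures of the saddle point and of the minima on both sides as B3LYP-D3(BJ)/def2-SVP gave them, the barrier in electronic energy above the separated molecules in the gas phase is 13.2 kcal/mol at B3LYP-D3(BJ)/def2-SVP, 11.1 kcal/mol at B3LYP-D3(BJ)/6-31G(d), 15.2 kcal/mol at PBE0-D3(BJ)/def2-TZVP, 19.0 kcal/mol at ωB97X-D/def2-TZVP and 16.8 kcal/mol at ωB97M-V/def2-TZVP. With the functional kept, in electronic energy in the gas phase, the change from B3LYP-D3(BJ)/def2-SVP to B3LYP-D3(BJ)/6-31G(d)//B3LYP-D3(BJ)/def2-SVP lowers the barrier, counted from the separated molecules, by 2.1 kcal/mol. With functional and basis both changed, in electronic energy in the gas phase, the change from B3LYP-D3(BJ)/def2-SVP to PBE0-D3(BJ)/def2-TZVP//B3LYP-D3(BJ)/def2-SVP raises the barrier, counted from the separated molecules, by 2.0 kcal/mol. Likewise, in electronic energy in the gas phase, the change from B3LYP-D3(BJ)/def2-SVP to ωB97X-D/def2-TZVP//B3LYP-D3(BJ)/def2-SVP raises the barrier, counted from the separated molecules, by 5.8 kcal/mol.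

What does a surrounding medium do? Two continuum models of each of two solvents answer this. The barrier, counted from the separated molecules, rises by 1.6 kcal/mol on the way from the gas phase into a conductor-like polarizable continuum model of acetonitrile, at B3LYP-D3(BJ)/def2-SVP, in electronic energy. Next, the barrier, counted from the separated molecules, rises by 1.9 kcal/mol on the way from the gas phase into the SMD (solvation model based on density) continuum model of acetonitrile, at B3LYP-D3(BJ)/def2-SVP, in electronic energy. Then comes the other solvent: the barrier, counted from the separated molecules, moves by 0.9 kcal/mol on the way from the gas phase into a conductor-like polarizable continuum model of toluene, at B3LYP-D3(BJ)/def2-SVP, in electronic energy: the two values count as about the same. With its second model, the barrier, counted from the separated molecules, rises by 1.8 kcal/mol on the way from the gas phase into the SMD (solvation model based on density) continuum model of toluene, at B3LYP-D3(BJ)/def2-SVP, in electronic energy.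

Where does the step lead? The calculation arrives at a reaction energy that comes to -81.7 kcal/mol between the separate, relaxed molecules of the two sides, in electronic energy at ωB97M-V/def2-TZVP//B3LYP-D3(BJ)/def2-SVP in the gas phase. As for the far end of the step, the blind forecast of -66.0 kcal/mol for the reaction energy in electronic energy between the separate, relaxed molecules of the two sides at ωB97M-V/def2-TZVP//B3LYP-D3(BJ)/def2-SVP in the gas phase turned out 15.7 kcal/mol too high. The path itself yields a reaction energy that comes to -77.6 kcal/mol between the minima at the two ends of the path, in electronic energy at ωB97M-V/def2-TZVP//B3LYP-D3(BJ)/def2-SVP in the gas phase. The geometry's own level yields a reaction energy that comes to -73.0 kcal/mol between the minima at the two ends of the path, in electronic energy at B3LYP-D3(BJ)/def2-SVP in the gas phase.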